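What sits on the atoms that react? `CCC(=O)c1ccc([C:9]#[N+:4][S-:5])cc1.Cl[C:2]#[CH:7]>>CCC(=O)c1ccc(-[c:9]2[n:4][s:5][c:2](Cl)[cH:7]2)cc1` is the step as drawn. On the left, C9 carries a benzene ring with a propanoyl group at the opposite ring position. C9 is joined to N4, and N4 to S5; N4 bears a formal positive charge and S5 a formal negative one. In the second molecule, C2 bears the chlorine and C7 the hydrogen. On the right, C9-C7 and S5-C2 are new bonds, so C9, N4, S5, C2 and C7 make a ring of five atoms, and the chlorine stands on the ring carbon next to S5.

The step drawn here, read from left to right, is a 1,3-dipolar cycloaddition of a nitrile sulfide to an alkyne.

What has to be known before a barrier for this step can be trusted as a number? Any such barrier belongs to a level, so the structures come under scrutiny here. The saddle point and the minima on both sides were optimised at B3LYP-D3(BJ)/def2-SVP, and each other level is a single point on those geometries. The level is B3LYP-D3(BJ)/def2-SVP in the gas phase and the energies are given in electronic energy, unless something else is named; a barrier is counted from the separated molecules. How high is the barrier at the geometry's own level? What does each other level give, and how far does each stand from that value?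

For the geometry's own level, the calculation has a barrier of 8.6 kcal/mol in electronic energy above the separated molecules at B3LYP-D3(BJ)/def2-SVP in the gas phase. Next in the series comes a barrier of 15.2 kcal/mol in electronic energy above the separated molecules at B3LYP/def2-SVP//B3LYP-D3(BJ)/def2-SVP in the gas phase. A different pairing of method and basis brings a barrier of 14.1 kcal/mol in electronic energy above the separated molecules at M06-2X/def2-TZVP//B3LYP-D3(BJ)/def2-SVP in the gas phase. The last level in the series yields a barrier of 14.4 kcal/mol in electronic energy above the separated molecules at ωB97X-D/def2-TZVP//B3LYP-D3(BJ)/def2-SVP in the gas phase.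

What about the two ends of the step, the separated molecules and the product? The geometry's own level assigns a reaction energy of -84.6 kcal/mol in electronic energy between the separate, relaxed molecules of the two sides at B3LYP-D3(BJ)/def2-SVP in the gas phase. The next entry is a reaction energy of -77.3 kcal/mol in electronic energy between the separate, relaxed molecules of the two sides at B3LYP/def2-SVP//B3LYP-D3(BJ)/def2-SVP in the gas phase. After it stands a reaction energy of -84.3 kcal/mol in electronic energy between the separate, relaxed molecules of the two sides at M06-2X/def2-TZVP//B3LYP-D3(BJ)/def2-SVP in the gas phase. The series closes with a reaction energy of -89.1 kcal/mol in electronic energy between the separate, relaxed molecules of the two sides at ωB97X-D/def2-TZVP//B3LYP-D3(BJ)/def2-SVP in the gas phase.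

How large is each shift in the barrier, taken level by level? The dispersion term needs its own account: at B3LYP-D3(BJ)/def2-SVP, in electronic energy, the D3(BJ) dispersion term lowers the barrier, counted from the separated molecules, by 6.6 kcal/mol. Turning to the third level, set against B3LYP-D3(BJ)/def2-SVP, M06-2X/def2-TZVP//B3LYP-D3(BJ)/def2-SVP raises the barrier, counted from the separated molecules, by 5.5 kcal/mol, both in electronic energy in the gas phase. For the fourth, set against B3LYP-D3(BJ)/def2-SVP, ωB97X-D/def2-TZVP//B3LYP-D3(BJ)/def2-SVP raises the barrier, counted from the separated molecules, by 5.9 kcal/mol, both in electronic energy in the gas phase.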